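Which bonds change in this step, and what can I carry from its barrier to a further step of the same kind?

Let us begin with the reaction as drawn: `COC[C:9]1=[C:8](C)[C@:7]2(C)[N:3]=[N:5][C@H:10]1[N:2]=[N:11]2>>COC[c:9]1[cH:10][n:5][n:3][c:7](C)[c:8]1C.[N:2]#[N:11]`. The reactant is a bicycle with two bridgehead carbons, C7 and C10. C7 bears a methyl group and C10 bears a hydrogen. Next to C7 stands C8, which carries a second methyl group, and next to C10 stands C9, which carries the methoxymethyl group. Three bridges of two atoms each join the bridgeheads: C8-C9, N3-N5 and N2-N11, each drawn with a double bond. Any two of these bridges make up a six-membered ring.

As drawn, from left to right, this step is a retro-Diels-Alder loss of dinitrogen from the bicyclic adduct of an azine and an alkyne.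

Two bonds break, C7-N11 and N2-C10, and the N2-N11 bridge leaves as dinitrogen, in which N11-N2 is drawn as a triple bond. The bridges that stay behind, with both bridgeheads, form the new six-membered ring of the second product, with N3 and N5 as neighbours in it. In this ring C7-N3, C7-C8, C10-N5 and C10-C9 gain double-bond character, while N5-N3 and C8-C9 are no longer plain double bonds. Outside the ring, C7 now bears its methyl group alone and C10 its hydrogen alone.

In the steps of this class one molecule passes through the saddle point; either barrier is a height above the reactant at its lowest located minimum; energies, harmonic frequencies and geometries are from B3LYP-D3(BJ)/def2-SVP, the gas ideal, 1 atm, 298.15 K. Three terms lead from the electronic barrier to the free energy of activation: zero-point energy, thermal enthalpy, and minus the temperature times the entropy, each as a change. A barrier of 1.1 kcal/mol in free energy stands beside this step's electronic barrier of 2.1 kcal/mol: the correction is -1.0 kcal/mol. The entropy term alone comes to -0.1 kcal/mol: a single molecule keeps its translation and nearly all its rotation on the way to the saddle point. The class is counted over 53 steps: their median correction is -0.8 kcal/mol, and four in five of them fall between -1.0 kcal/mol and -0.7 kcal/mol; the step told here lies at the lower end of that range. On a further step of the class take 0.8 kcal/mol off the electronic barrier and keep a margin of 0.2 kcal/mol: that held in at least four of five counted steps. Checked on this step itself: 1.3 kcal/mol from the rule, 1.1 kcal/mol from the calculation, a distance of 0.2 kcal/mol, inside the margin.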